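Let us start with what is drawn on the board. In the six-membered ring of `O=c1[cH:1][c:2](C(F)(F)F)[cH:6][cH:7]o1`, C7 is bonded to the ring oxygen, C1 is bonded to the lactone carbonyl carbon, and C2, the neighbour of C1, carries the trifluoromethyl group. In `[CH:5]#[C:9]C(C)=O`, C9 carries the acetyl group, and C5 is the terminal alkyne carbon with its hydrogen. Setting these beside `CC(=O)[C:9]1=[CH:5][C@@H:7]2[CH:6]=[C:2](C(F)(F)F)[C@H:1]1C(=O)O2`, we see that two bonds form, C1-C9 and C7-C5, so a bridged bicyclic lactone results. C9-C5 goes from a triple bond to a double bond as drawn, and C2-C6 is a double bond in the product.

What would someone expect with only these drawings in hand? The forecaster pictured the ring as a four-carbon diene running from C1 to C7, with the alkyne as the two-carbon partner. The forecaster reasoned that both new bonds would be made through one transition state with no intermediate, so the path should run in one stage. It reasoned, mistakenly, that the ring oxygen would push density onto C7, when in fact that oxygen pushes π density onto C6 and C1. It argued that the acetyl group would polarise the triple bond and make C5 the electrophilic site. The forecaster concluded that C7-C5 should change ahead of C1-C9. The forecaster thought that the ring would have to give up a partial stabilisation and that the alkyne would be a poor partner. It also argued that the trifluoromethyl group would weaken the donor orbital of the diene. The forecaster expected these costs to push the barrier up, with only the ring oxygen and the acetyl group helping. The forecaster judged the transition state central, with the leading bond roughly midway and the second well behind.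

Now we turn to the calculation, and two conventions go up in the corner of the board. Unless something else is named, an energy here is an electronic energy at B3LYP-D3(BJ)/def2-SVP in the gas phase, and a barrier is counted from the complex of the two partners. Also, by bond order is meant the Wiberg bond order in the IAO basis.

We walk along the path from the reactant end, and what we watch in the molecule is the pair of gaps between the two partners. At 3% of the stretch of the path in which the bonds change the electronic energy at B3LYP-D3(BJ)/def2-SVP in the gas phase is 11.4 kcal/mol above the complex of the two partners, with C1-C9 at 2.70 Å (bond order 0.05), C7-C5 at 2.53 Å (0.07).

Where on this stretch does the saddle point lie? The transition state comes at 38% of the stretch of the path in which the bonds change. As for its position, the blind forecast that the transition state would be central does not hold: judged by how far the bond changes have come, the transition state is early.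

How high is that saddle point? The calculation puts the top of the path at a 22.0 kcal/mol barrier in electronic energy above the complex of the two partners at B3LYP-D3(BJ)/def2-SVP in the gas phase. Right beside it we write a 24.5 kcal/mol barrier in electronic energy above the complex of the two partners at ωB97M-V/def2-TZVP//B3LYP-D3(BJ)/def2-SVP in the gas phase. The blind forecast of 27.0 kcal/mol for the barrier in electronic energy above the complex of the two partners at B3LYP-D3(BJ)/def2-SVP in the gas phase was 5.0 kcal/mol too high.

Beyond the top, we look at the same pair of gaps once more, now towards the product end. At 74% of the stretch of the path in which the bonds change the electronic energy at B3LYP-D3(BJ)/def2-SVP in the gas phase is 0.4 kcal/mol above the complex of the two partners, with C1-C9 at 1.98 Å (bond order 0.68), C7-C5 at 1.65 Å (0.88).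

Do the two new bonds change together or one after the other? On the shape of the path, the blind forecast that the path would run in one stage holds: along the path the bonds change in one stage. The forecast that C7-C5 would change before C1-C9 along the path has the numbers leaning in its favour: they put C7-C5 ahead, though not by enough on every measure for a firm call.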